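`[H]/N=[CH:3]\[NH:5][C:8](O)=[O:1]`

C3-O1 forms and N5-C3 breaks. That is what has to happen to turn `[H]/N=[CH:3]\[NH:5][C:8](O)=[O:1]` into `[H]/N=[CH:3]\[O:1]/[C:8](O)=[N:5]/[H]`, and it is worth checking against the drawn structures that nothing else is hidden in the arrow.

In the reactant, C3 carries an imine nitrogen and is bonded to N5. N5 carries a hydrogen and is bonded to C8. C8 holds a hydroxyl group and the carbonyl oxygen O1. In the product, C3 is bonded to O1, and N5 keeps its hydrogen and its link to C8 alone. The imine-bearing carbon moves from nitrogen to oxygen across C8. Two further bonds go along: N5-C8 rises to a double bond, and C8-O1 drops to a single bond. The atoms C3, N5, C8 and O1 are the ones involved, and at the transition state the reacting atoms form a ring of four atoms.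

What has to be known? Where do C3, O1 and N5 stand at a given point of the path, and what has it cost to bring them there? Where on the path does the transition state lie? How high is it, and does the figure depend on the level at which the energy is taken?

A number means nothing until its conventions are fixed. The conventions are these: unless something else is named, an energy here is an electronic energy at B3LYP-D3(BJ)/def2-SVP in the gas phase, and a barrier is counted from the minimum at the reactant end of the path; and bond orders are Wiberg bond orders in the IAO basis.

Now a point on the reactant side of the path. The things to look at are the distance from C3 to the carbonyl oxygen and the state of the link from C3 to nitrogen. In the calculation, 25% into the stretch of the path in which the bonds change, the electronic energy at B3LYP-D3(BJ)/def2-SVP in the gas phase stands at 29.0 kcal/mol above the minimum at the reactant end of the path; C3-O1 is 2.21 Å long (bond order 0.06), N5-C3 is 1.52 Å long (0.90).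

The next thing to ask is where the top is. On this, the transition state comes at 59% of the stretch of the path in which the bonds change. How is that position to be judged? On that count, judged by how far the bond changes have come, the transition state is central.

At the top itself the same two contacts of C3 are to be inspected again, oxygen on one side and nitrogen on the other. There, 59% into the stretch of the path in which the bonds change, the electronic energy at B3LYP-D3(BJ)/def2-SVP in the gas phase stands at 59.0 kcal/mol above the minimum at the reactant end of the path; C3-O1 is 1.82 Å long (bond order 0.43), N5-C3 is 1.94 Å long (0.41).

Does the path hide a second event somewhere, a resting place between the two bond changes? According to the computed profile, the path has a single stage.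

What remains is the height. The optimised path has a barrier of 59.0 kcal/mol in electronic energy above the minimum at the reactant end of the path at B3LYP-D3(BJ)/def2-SVP in the gas phase. A sceptic asks for a second opinion on the same geometries, and the second level returns a barrier of 57.3 kcal/mol in electronic energy above the minimum at the reactant end of the path at ωB97M-V/def2-TZVP//B3LYP-D3(BJ)/def2-SVP in the gas phase.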